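Begin with the ring of six atoms in which the bonds change, and read it off the reaction as drawn: `CO/[CH:6]=[CH:5]/[CH:2]=[CH2:1].CC[C:3]#[C:8]C(=O)OC>>CC[C:3]1=[C:8](C(=O)OC)[C@@H:6](OC)[CH:5]=[CH:2][CH2:1]1`. Walk round that ring with me: C1, C2, C5, C6, C8, C3, and back to C1. C6 carries the methoxy group, C8 the ester group and C3 the ethyl group. What has to happen? Two bonds form, C1-C3 and C6-C8. C1-C2 and C5-C6 each drop to a single bond, and C2-C5 rises to a double bond. C3-C8 is a triple bond on the left and a double bond on the right.

The step drawn here, read from left to right, is a Diels-Alder reaction with an alkyne as the dienophile. Turning an acyl group about its bond to the alkyne carbon can give more than one saddle point, and only one of them is given here, so its barrier is not shown to be the lowest; in a check of twelve reactions of ester and ketone alkynes (b3lyp-d3bj with def2-svp, three starts each, one group turned) two or three were found, the next about as high as the lowest on ten.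

Now, what do you mean when you say "the barrier" of this step? From which starting point do you count? What happens to the number when you change the method on the same structures? And what happens when you change the medium?

Before any energy, one convention: unless the sentence names something else, read every energy as electronic energy at ωB97M-V/def2-TZVP on geometries from B3LYP-D3(BJ)/def2-SVP in the gas phase and every barrier as measured from the separated molecules. How high, then, is the saddle point? The calculation gives a barrier of 17.8 kcal/mol at ωB97M-V/def2-TZVP//B3LYP-D3(BJ)/def2-SVP in the gas phase, in electronic energy, above the separated molecules. Now start the count at the minimum where the two partners have formed a complex. The same saddle point then carries a barrier of 22.4 kcal/mol at ωB97M-V/def2-TZVP//B3LYP-D3(BJ)/def2-SVP in the gas phase, in electronic energy, above the complex of the two partners. How far apart do the two zeros lie? Counted from the complex of the two partners the barrier in electronic energy at B3LYP-D3(BJ)/def2-SVP in the gas phase is 6.9 kcal/mol higher than counted from the separated molecules. The depth of the complex is no sharp number here: in a double-zeta basis close partners borrow each other's basis functions, and that lowers both the complex and the transition state by a few kcal/mol against the separated molecules.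

Now leave the starting point alone and turn to the method. Keep the structures and change what evaluates them: level after level on the same structures (the saddle point and the minima on both sides, from B3LYP-D3(BJ)/def2-SVP), the barrier in electronic energy above the separated molecules in the gas phase reads 10.8 kcal/mol at B3LYP-D3(BJ)/def2-SVP, 14.9 kcal/mol at B3LYP-D3(BJ)/def2-TZVP, 9.7 kcal/mol at PBE0-D3(BJ)/def2-SVP, 17.7 kcal/mol at ωB97X-D/6-311+G(d,p) and 17.8 kcal/mol at ωB97M-V/def2-TZVP. Take each one against the level of the geometry. From B3LYP-D3(BJ)/def2-SVP to B3LYP-D3(BJ)/def2-TZVP//B3LYP-D3(BJ)/def2-SVP the barrier, counted from the separated molecules, rises by 4.1 kcal/mol; both barriers are in electronic energy in the gas phase. From B3LYP-D3(BJ)/def2-SVP to PBE0-D3(BJ)/def2-SVP//B3LYP-D3(BJ)/def2-SVP the barrier, counted from the separated molecules, falls by 1.1 kcal/mol; both barriers are in electronic energy in the gas phase. From B3LYP-D3(BJ)/def2-SVP to ωB97X-D/6-311+G(d,p)//B3LYP-D3(BJ)/def2-SVP the barrier, counted from the separated molecules, rises by 6.9 kcal/mol; both barriers are in electronic energy in the gas phase.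

And the medium? Take one solvent with its two models: at B3LYP-D3(BJ)/def2-SVP, in electronic energy, a conductor-like polarizable continuum model of acetonitrile in place of the gas phase raises the barrier, counted from the separated molecules, by 1.4 kcal/mol, and at B3LYP-D3(BJ)/def2-SVP, in electronic energy, the SMD (solvation model based on density) continuum model of acetonitrile in place of the gas phase raises the barrier, counted from the separated molecules, by 1.5 kcal/mol. Then take the other solvent: at B3LYP-D3(BJ)/def2-SVP, in electronic energy, a conductor-like polarizable continuum model of toluene in place of the gas phase moves the barrier, counted from the separated molecules, by 0.8 kcal/mol: the two values count as about the same, and at B3LYP-D3(BJ)/def2-SVP, in electronic energy, the SMD (solvation model based on density) continuum model of toluene in place of the gas phase raises the barrier, counted from the separated molecules, by 1.4 kcal/mol.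

Where does the step lead? The path shows a -53.1 kcal/mol reaction energy at B3LYP-D3(BJ)/def2-SVP in the gas phase, in electronic energy, between the minima at the two ends of the path. The step has a -54.9 kcal/mol reaction energy at ωB97M-V/def2-TZVP//B3LYP-D3(BJ)/def2-SVP in the gas phase, in electronic energy, between the minima at the two ends of the path.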